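`C/[CH:8]=[CH:4]\[CH:7]=[CH2:1].Fc1cccc([CH:2]=[O:3])c1`

On the diene, C8 carries a methyl group and C1 is a bare methylene end. On the aldehyde, C2 carries a hydrogen and a phenyl ring with fluorine at the meta position, and O3 carries nothing else. Drawn out, the step is `C/[CH:8]=[CH:4]\[CH:7]=[CH2:1].Fc1cccc([CH:2]=[O:3])c1>>C[C@H:8]1[CH:4]=[CH:7][CH2:1][O:3][C@H:2]1c1cccc(F)c1`.

The step drawn here, read from left to right, is a hetero-Diels-Alder reaction of a diene with a heterodienophile.

The new bonds are C8-C2 and C1-O3, and they close a six-membered ring that holds O3. C4-C7 rises to a double bond. C8-C4 and C7-C1 each drop to a single bond, and C2-O3 drops to a single bond as well.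

The forecaster thought the methyl group on C8, cis to the chain, would push the barrier up. It reasoned that an aldehyde carbonyl would be a poor partner with no Lewis acid present. The fluorine would give only slight help from its remote place on the ring. For the overall energy, the forecaster reasoned that two pi bonds would be traded for two sigma bonds. It thought the loss of the strong carbonyl pi bond would make the gain smaller than in an all-carbon case. It judged the lost conjugation of the diene a minor cost.

How high is the climb? Unless something else is named, an energy here is an electronic energy at ωB97M-V/def2-TZVP on geometries from B3LYP-D3(BJ)/def2-SVP in the gas phase and a barrier is counted from the separated molecules. Counted that way, the calculation arrives at a barrier of 31.3 kcal/mol in electronic energy above the separated molecules at ωB97M-V/def2-TZVP//B3LYP-D3(BJ)/def2-SVP in the gas phase. The blind forecast of 30.0 kcal/mol for the barrier in electronic energy above the separated molecules at ωB97M-V/def2-TZVP//B3LYP-D3(BJ)/def2-SVP in the gas phase proved 1.3 kcal/mol too low, which counts as a hit.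

The two partners also have a complex, and that minimum is a second place to start the count. The same saddle point then carries a barrier of 34.3 kcal/mol in electronic energy above the complex of the two partners at ωB97M-V/def2-TZVP//B3LYP-D3(BJ)/def2-SVP in the gas phase. Counted from the complex of the two partners the barrier in electronic energy at B3LYP-D3(BJ)/def2-SVP in the gas phase is 4.2 kcal/mol higher than counted from the separated molecules. The depth of the complex is no sharp number here: in a double-zeta basis close partners borrow each other's basis functions, and that lowers both the complex and the transition state by a few kcal/mol against the separated molecules.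

Now keep the structures fixed and change the method. One set of structures, the saddle point and the minima on both sides as optimised at B3LYP-D3(BJ)/def2-SVP, gives a barrier in electronic energy above the separated molecules in the gas phase of 26.2 kcal/mol at B3LYP-D3(BJ)/def2-SVP, 29.8 kcal/mol at B3LYP-D3(BJ)/def2-TZVP, 29.2 kcal/mol at M06-2X/6-311+G(d,p) and 31.3 kcal/mol at ωB97M-V/def2-TZVP. Two shifts from the geometry's own level can be read in turn. From B3LYP-D3(BJ)/def2-SVP to B3LYP-D3(BJ)/def2-TZVP//B3LYP-D3(BJ)/def2-SVP the barrier, counted from the separated molecules, rises by 3.6 kcal/mol; both barriers are in electronic energy in the gas phase. From B3LYP-D3(BJ)/def2-SVP to M06-2X/6-311+G(d,p)//B3LYP-D3(BJ)/def2-SVP the barrier, counted from the separated molecules, rises by 3.0 kcal/mol; both barriers are in electronic energy in the gas phase.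

That leaves where the step leads. The path ends at a -21.7 kcal/mol reaction energy in electronic energy between the minima at the two ends of the path at ωB97M-V/def2-TZVP//B3LYP-D3(BJ)/def2-SVP in the gas phase. The same two minima have a -17.7 kcal/mol reaction energy in electronic energy between the minima at the two ends of the path at B3LYP-D3(BJ)/def2-SVP in the gas phase. The separate molecules show a -24.8 kcal/mol reaction energy in electronic energy between the separate, relaxed molecules of the two sides at ωB97M-V/def2-TZVP//B3LYP-D3(BJ)/def2-SVP in the gas phase. The blind forecast of -17.0 kcal/mol for the reaction energy in electronic energy between the separate, relaxed molecules of the two sides at ωB97M-V/def2-TZVP//B3LYP-D3(BJ)/def2-SVP in the gas phase proved 7.8 kcal/mol too high. The path computed for this step runs through the exo saddle point, though the endo one is lower in energy.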